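Bonds to make and bonds to break, read off `[CH:6]#[N+:8][CH2-:3].CC(=O)O[CH:4]=[C:1](C)C>>CC(=O)O[C@H:4]1[CH:6]=[N:8][CH2:3][C:1]1(C)C`: C6-C4 and C3-C1 form, and none breaks outright. The step drawn here, read from left to right, is a 1,3-dipolar cycloaddition of a nitrile ylide to an alkene. On the left stands `[CH:6]#[N+:8][CH2-:3]`, a three-atom chain: C6 carries one hydrogen and is triple-bonded to N8, and N8 is bonded to C3, a methylene end. N8 carries the formal positive charge and C3 the formal negative one. Its partner is `CC(=O)O[CH:4]=[C:1](C)C`, with a double bond between C4 and C1: C4 carries one hydrogen and the ester group through oxygen, and C1 carries two methyl groups. On the right stands a single neutral molecule, `CC(=O)O[C@H:4]1[CH:6]=[N:8][CH2:3][C:1]1(C)C`. It is built on a five-membered ring with one nitrogen in it. C4-C1 drops to a single bond. The triple bond between C6 and N8 is a double bond in the product. C4 now has four different neighbours and is drawn with a defined configuration, and C1 has four carbon neighbours: its two methyl groups, C3 and C4. One set of geometries, optimised at B3LYP-D3(BJ)/def2-SVP, serves both levels; all energies are electronic energies in the gas phase; by reaction energy is meant the difference between the separate, relaxed molecules of the two sides. This step's reaction energy reads -66.5 kcal/mol at B3LYP-D3(BJ)/def2-SVP and -61.9 kcal/mol at B3LYP-D3(BJ)/def2-TZVP; the shift is +4.6 kcal/mol. Over 262 counted steps of this class, the median shift is +4.9 kcal/mol and eight of ten fall between +4.1 kcal/mol and +5.8 kcal/mol; among those counted, this step lies inside that span. For a further step of this class, add 4.9 kcal/mol to the value at B3LYP-D3(BJ)/def2-SVP, and the result estimates its reaction energy at B3LYP-D3(BJ)/def2-TZVP, with a margin of 0.9 kcal/mol (how far the span above reaches from its median); what the margin covers is the shift's spread among the counted steps, not the error of either level. Applied to this step, the rule turns -66.5 kcal/mol into -61.6 kcal/mol (plus 4.9 kcal/mol); at B3LYP-D3(BJ)/def2-TZVP the calculation gives -61.9 kcal/mol, 0.3 kcal/mol away, inside the margin. On the same geometries the more reliable ωB97M-V/def2-TZVP gives this step a reaction energy of -74.1 kcal/mol.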